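A: In `C[S@:1](=[O:6])[S:7][CH2:5]CC#N>>C[S:1][OH:6].N#CC[CH:5]=[S:7]`, S1 carries a methyl group and O6 and is bonded to S7, while C5, next to S7, holds H5 and a methylene group bearing the cyano group.

B: Which bonds change?

A: H5-O6 forms, and H5-C5 and S7-S1 break. C5-S7 rises to a double bond and S1-O6 drops to a single bond. H5, O6, S1, S7 and C5 make up the ring of five atoms at the transition state. As drawn, from left to right, this step is a syn elimination of a thiosulfinate over five centres, giving a thiocarbonyl compound and a sulfenic acid.

B: How high is the saddle point? And when someone quotes "the barrier", from which zero and at which level is it counted?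

A: Take the convention first: unless the sentence names something else, read every energy as electronic energy at ωB97M-V/def2-TZVP on geometries from B3LYP-D3(BJ)/def2-SVP in the gas phase and every barrier as measured from the reactant at its lowest located minimum. For this saddle point the calculation gives a 26.1 kcal/mol barrier above the reactant at its lowest located minimum, in electronic energy at ωB97M-V/def2-TZVP//B3LYP-D3(BJ)/def2-SVP in the gas phase.

B: The reactant is one molecule. What does the count give from the minimum that opens the path?

A: There the calculation has a 26.1 kcal/mol barrier above the minimum at the reactant end of the path, in electronic energy at ωB97M-V/def2-TZVP//B3LYP-D3(BJ)/def2-SVP in the gas phase.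

B: What do other levels give for the same saddle point?

A: Level after level on the same structures (the saddle point and the minima on both sides, from B3LYP-D3(BJ)/def2-SVP), the barrier in electronic energy above the reactant at its lowest located minimum in the gas phase reads 16.1 kcal/mol at B3LYP-D3(BJ)/def2-SVP, 23.4 kcal/mol at B3LYP-D3(BJ)/def2-TZVP, 20.4 kcal/mol at M06-2X/6-31G(d), 26.7 kcal/mol at ωB97X-D/def2-TZVP and 26.1 kcal/mol at ωB97M-V/def2-TZVP.

B: And each one against the level of the geometry?

A: Staying with that functional, with B3LYP-D3(BJ)/def2-SVP as the reference, B3LYP-D3(BJ)/def2-TZVP//B3LYP-D3(BJ)/def2-SVP gives a barrier, counted from the reactant at its lowest located minimum, that is 7.3 kcal/mol higher, in electronic energy in the gas phase. With a change of functional and basis set, with B3LYP-D3(BJ)/def2-SVP as the reference, M06-2X/6-31G(d)//B3LYP-D3(BJ)/def2-SVP gives a barrier, counted from the reactant at its lowest located minimum, that is 4.3 kcal/mol higher, in electronic energy in the gas phase. With a further functional and basis set, with B3LYP-D3(BJ)/def2-SVP as the reference, ωB97X-D/def2-TZVP//B3LYP-D3(BJ)/def2-SVP gives a barrier, counted from the reactant at its lowest located minimum, that is 10.6 kcal/mol higher, in electronic energy in the gas phase.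

B: What happens once a continuum surrounds the molecule?

A: Going from the gas phase to a conductor-like polarizable continuum model of acetonitrile at B3LYP-D3(BJ)/def2-SVP, in electronic energy, raises the barrier, counted from the reactant at its lowest located minimum, by 1.6 kcal/mol. Next, going from the gas phase to the SMD (solvation model based on density) continuum model of acetonitrile at B3LYP-D3(BJ)/def2-SVP, in electronic energy, raises the barrier, counted from the reactant at its lowest located minimum, by 1.1 kcal/mol.

B: And the other medium?

A: Going from the gas phase to a conductor-like polarizable continuum model of toluene at B3LYP-D3(BJ)/def2-SVP, in electronic energy, moves the barrier, counted from the reactant at its lowest located minimum, by 0.9 kcal/mol: the two values count as about the same. Next, going from the gas phase to the SMD (solvation model based on density) continuum model of toluene at B3LYP-D3(BJ)/def2-SVP, in electronic energy, moves the barrier, counted from the reactant at its lowest located minimum, by 0.4 kcal/mol: the two values count as about the same.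

B: Where does the step lead?

A: To the sulfenic acid `CSO` and the thiocarbonyl compound `N#CCC=S`. The step shows a reaction energy that comes to 11.1 kcal/mol between the minima at the two ends of the path, in electronic energy at B3LYP-D3(BJ)/def2-SVP in the gas phase. It also shows a reaction energy that comes to 20.0 kcal/mol between the minima at the two ends of the path, in electronic energy at ωB97M-V/def2-TZVP//B3LYP-D3(BJ)/def2-SVP in the gas phase.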